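`COC(=O)[N:4]=[N+:7]=[N-:6].CC(C)O[CH:5]=[CH2:9]>>COC(=O)[N:4]1[N:7]=[N:6][C@@H:5](OC(C)C)[CH2:9]1`

`COC(=O)[N:4]=[N+:7]=[N-:6].C[CH:5]=[CH2:9]>>COC(=O)[N:4]1[N:7]=[N:6][C@H:5](C)[CH2:9]1`

As drawn, from left to right, either reaction is a 1,3-dipolar cycloaddition of an azide to an alkene.

The single change between the two structures is the group on C5: an isopropoxy group, attached through its oxygen, in the isopropoxy member, and a methyl group in the methyl member. That group sits directly on an atom that gains a bond. The alkene partner of the isopropoxy member is isopropyl vinyl ether, and that of the methyl member is propene; in each, C5 is the substituted alkene carbon, bearing one hydrogen, and C9 is the unsubstituted methylene end. The other partner is the same molecule in both members, methoxycarbonyl azide: a chain of three nitrogens, N4, N7 and N6, with N4 bonded to the carbonyl carbon of the methoxycarbonyl group and N6 at the free end. In both reactions N4-C9 forms and N6-C5 forms. C9-C5 drops to a single bond, and N4-N7 drops to a single bond; no bond is drawn as breaking outright. Each product is a triazoline, a ring of five atoms running N4, N7, N6, C5, C9, with a double bond between N7 and N6. The methoxycarbonyl group stays on N4, and the group that differs stays on C5, now a stereocentre drawn in one configuration.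

The barriers are given at B3LYP-D3(BJ)/def2-SVP, in the gas phase, all of them; no structure is optimised anew for the other kind of energy: geometries and harmonic frequencies are those of B3LYP-D3(BJ)/def2-SVP; two barriers that lie 1.0 kcal/mol or less apart count as too close to call; the zero of both barriers is the separated molecules; zero-point-corrected means that the zero-point energy of the harmonic vibrations is added to the electronic energy.

The barriers in electronic energy are 16.2 kcal/mol for the isopropoxy member and 13.9 kcal/mol for the methyl member, a gap of 2.3 kcal/mol with the methyl member as the lower.

In the zero-point-corrected energy the barrier is 16.8 kcal/mol for the isopropoxy member and 15.1 kcal/mol for the methyl member: the methyl member has the lower barrier, by 1.7 kcal/mol.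

The isopropoxy member's barrier moves by +0.6 kcal/mol from electronic energy to the zero-point-corrected energy, the methyl member's by +1.2 kcal/mol: the gap (the methyl member's barrier less the isopropoxy member's) goes from -2.3 kcal/mol to -1.7 kcal/mol and so moves by 0.6 kcal/mol.

With 837 pairs of 758 reactions of this class counted, by size, the median move is 1.2 kcal/mol for a barrier and 0.1 kcal/mol for a gap, and eight gaps of ten move by 0.2 kcal/mol or less; of the 487 pairs whose gap is called in electronic energy, the order in the zero-point-corrected energy is the same in 466, the reverse in none and too close to call in 21; the class's count takes in this pair too.

As for a further pair of this class, the gap in electronic energy stands for the gap in the zero-point-corrected energy, give or take 0.2 kcal/mol in eight cases of ten; a single barrier is another matter: its median move, 1.2 kcal/mol, is at least twice the gap's, 0.1 kcal/mol; what is counted is what the change of the kind of energy does to a pair's gap, not the error of the harmonic treatment.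

Here the gap moves by 0.6 kcal/mol, which is beyond the allowance of 0.2 kcal/mol; the order of the two holds, with the methyl member the lower in electronic energy as in the zero-point-corrected energy.

How often such an estimate holds was counted on some computed cases of the class; for further cases it may hold less often.

With the geometries unchanged, a better level, ωB97M-V/def2-TZVP, gives electronic barriers of 23.8 kcal/mol for the isopropoxy member and 21.1 kcal/mol for the methyl member.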